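At the reactant end of the path, before any bond has started to change, the molecule is an aryl-substituted pyridine carrying an open azide group. Written with labels on the reacting atoms, the step is `CC(=O)c1ccc(-c2ccc[c:9]([N:1]=[N+:3]=[N-:8])[n:6]2)cc1>>CC(=O)c1ccc(-c2ccc[c:9]3[n:1][n:3][n:8][n:6]23)cc1`. As drawn, from left to right, this step is an azide-tetrazole ring closure. The reactant is `CC(=O)c1ccc(-c2cccc(N=[N+]=[N-])n2)cc1`, and the product is `CC(=O)c1ccc(-c2cccc3nnnn23)cc1`.

Read along the azide chain of the reactant: C9 of the pyridine ring carries N1, N1 is bonded to the central atom N3, and N3 is bonded to the terminal atom N8. As drawn, N3 bears a formal positive charge and N8 a formal negative charge. The pyridine nitrogen N6 stands directly beside C9 in the ring, and at this end of the path N8 has no bond to it. On its other side, N6 is bonded to the ring carbon that bears the aryl group. The two ring neighbours of N6 are therefore C9, with the azide on it, and a carbon with a para-acetylphenyl group on it. The remaining three carbons of the pyridine ring bear hydrogen. The acetyl group stands on the benzene ring, para to the bond joining the two rings, and none of its atoms belongs to the bonds that change.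

The new bond of the step is N6-N8: the end of the azide chain closes onto the pyridine nitrogen. It is the one bond that forms, and none breaks. The product as drawn carries no formal charges. It has a five-membered ring fused to the six-membered ring. The atoms of the new ring are C9, N1, N3, N8 and N6, and C9 and N6 are the two atoms that the rings share. N6 is now bonded to C9, to N8 and to the carbon bearing the aryl group. C9-N1 and N3-N8 keep their atoms bonded at both ends of the path, and their change is one of bond order, upward for C9-N1 and downward for N3-N8.

Counted from the minimum at the reactant end of the path, the energies are electronic, at B3LYP-D3(BJ)/def2-SVP in the gas phase; how far a bond has come is measured by the share made of its change in Wiberg bond order from end to end of the path. The barrier comes to 20.9 kcal/mol, the reaction energy to +3.4 kcal/mol. The saddle point has N6-N8 at 1.96 Å (bond order 0.47). The 382 steps of its class, computed alike, have a median of 36% for how far the forming bond has come at the saddle point, and eight of ten lie between 23% and 39%; here it is 39%: this step lies at the upper edge of that span, within a point of its end. Halved at the median of their reaction energies, +0.9 kcal/mol, these steps show a median of 25% at the saddle points of the half with the lower reaction energies and of 38% in the other half: in this class the bonds have come less far at the saddle points of the steps with the lower reaction energies; this step is of the half with the higher reaction energies. Three classes computed alike, in the order of their median reaction energies, each with that median and with the median of how far the bonds have come at its saddle points: 205 steps of the kind a 1,3-dipolar cycloaddition of a nitrile sulfide to an alkyne: -75.4 kcal/mol, 18%; 195 steps of the kind a rearrangement of an isocyanide to a nitrile: -19.3 kcal/mol, 61%; this step's own class, 382 steps: +0.9 kcal/mol, 36%. Eight of ten or more of the steps of this step's class keep within 13 points of its median; allow for as much on a next step of the class; less far the lower that next step's reaction energy. This step's reaction energy is better taken from ωB97M-V/def2-TZVP, which on the same geometries gives -2.5 kcal/mol. In electronic energy the step is therefore downhill, not uphill. At ωB97M-V/def2-TZVP the median reaction energy for this step's class would be about -5 kcal/mol in place of +0.9 kcal/mol, so over half of the steps counted for it are downhill, not uphill. At ωB97M-V/def2-TZVP the median reaction energy for the 1,3-dipolar cycloaddition of a nitrile sulfide to an alkyne would be about -83 kcal/mol in place of -75.4 kcal/mol.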